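What barrier and what transition state belong to the step `CC[C:1]#[N+:5][N-:6]C.CS[C:3]#[CH:8]>>CC[c:1]1[n:5][n:6](C)[cH:8][c:3]1SC`?

On seeing the structures, the forecaster thought that the pyrazole ring of the product would make the step strongly downhill and that the transition state should therefore sit early with both forming bonds still long.

As drawn, from left to right, this step is a 1,3-dipolar cycloaddition of a nitrile imine to an alkyne.

Partner A is `CC[C:1]#[N+:5][N-:6]C`, which bears C1, N5 and N6, and partner B is `[CH:8]#[C:3]SC`, which bears C3 and C8. In partner A, C1 carries the ethyl group and is triply bonded to N5, and N5 is joined to N6, which carries the methyl group. N5 bears a formal positive charge and N6 a formal negative charge. In partner B, C3 carries the methylthio group and is triply bonded to C8, which carries a hydrogen. Two bonds form, C1-C3 and N6-C8. The product holds a five-membered ring with both nitrogens in it.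

The forecaster reasoned that the methylthio group would donate into the triple bond and make C8 the more electron-rich alkyne carbon. It reasoned that N6 would act as the nucleophilic end of partner A and C1 as the electrophilic end. The forecaster argued that C1 would offer the greatest orbital overlap with the alkyne, so that C1-C3 should form ahead of N6-C8. It expected C1-C3 to be the shorter of the two forming bonds and N6-C8 the longer one. It also expected the methylthio group on C3 to keep C1-C3 from growing very short.

For the barrier, the forecaster judged partner A a reactive dipole with a small frontier orbital gap toward partner B. It expected the stabilisation of the forming ring to lower the barrier further. The forecaster reasoned that a barrier counted from the complex would carry no cost for bringing the partners together.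

Now to the calculation. The saddle point has a single imaginary frequency of 308i cm-1, and the path runs in one stage.

How long are the forming bonds there? The optimised structure shows a C1-C3 distance of 2.43 Å at the transition state. The forecast of 2.25 Å for C1-C3 turned out 0.18 Å too short. The same structure shows an N6-C8 distance of 2.34 Å; the forecast of 2.40 Å for N6-C8 turned out 0.06 Å too long, which counts as a hit. The forecast that C1-C3 would be the shorter of the two forming bonds does not hold. For comparison, the finished ring has a C1-C3 distance of 1.43 Å at the product end of the path and an N6-C8 distance of 1.37 Å.

How far have these bonds come? By bond order is meant the Wiberg bond order in the IAO basis, by charge the IAO charge, at B3LYP-D3(BJ)/def2-SVP. The forming bonds stand at a bond order of 0.18 for C1-C3 at the transition state and a bond order of 0.21 for N6-C8. The two bonds drawn triple in the partners show a bond order of 2.12 for C1-N5 and a bond order of 2.57 for C3-C8. C1-C3 has covered 14% of the way to its product bond order, and N6-C8 has covered 16% of the way to its product bond order. The two forming bonds have made 15% of their change in bond order on average. The blind forecast that the transition state would be early holds: this is an early transition state. At the transition state, N6-C8 and C1-C3 are about equally far along, with a synchronicity of 0.92 at the transition state.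

What does it cost to reach this geometry? For the energies, the setting, unless another is named: free energy (harmonic, 1 M), ωB97M-V/def2-TZVP//B3LYP-D3(BJ)/def2-SVP, the gas phase, with a barrier measured from the complex of the two partners. The electronic distortion energy of partner A at B3LYP-D3(BJ)/def2-SVP in the gas phase, 8.3 kcal/mol, is larger than that of partner B, 5.1 kcal/mol. Set against that distortion stands an electronic interaction energy of -12.3 kcal/mol between the two distorted partners at the transition state at B3LYP-D3(BJ)/def2-SVP in the gas phase.

Which pair of frontier orbitals lies closer? The gap from the HOMO of partner A to the LUMO of partner B at B3LYP-D3(BJ)/def2-SVP, 5.5 eV, is smaller than the gap from the HOMO of partner B to the LUMO of partner A at B3LYP-D3(BJ)/def2-SVP, 6.0 eV.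

The two ends of the path are separated by a -99.2 kcal/mol reaction energy in free energy (harmonic, 1 M) between the minima at the two ends of the path at ωB97M-V/def2-TZVP//B3LYP-D3(BJ)/def2-SVP in the gas phase.

As for the height of the climb, on the geometries optimised at B3LYP-D3(BJ)/def2-SVP, the saddle point's and those of the minima on both sides, the barrier in free energy (harmonic, 1 M) above the complex of the two partners in the gas phase comes to 9.4 kcal/mol at B3LYP-D3(BJ)/def2-SVP, 8.6 kcal/mol at B3LYP-D3(BJ)/6-31G(d), 10.8 kcal/mol at M06-2X/6-31G(d), 12.3 kcal/mol at ωB97X-D/def2-TZVP and 10.8 kcal/mol at ωB97M-V/def2-TZVP. The blind forecast of 14.0 kcal/mol for the barrier in free energy (harmonic, 1 M) above the complex of the two partners at ωB97M-V/def2-TZVP//B3LYP-D3(BJ)/def2-SVP in the gas phase turned out 3.2 kcal/mol too high.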